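`O=[S:10]1(=O)[CH2:8][CH:2]=[CH:3][CH:6]=[C:1](c2c(F)c(F)c(F)c(F)c2F)[CH2:9]1>>O=[S:10]=O.Fc1c(F)c(F)c([C:1](/[CH:6]=[CH:3]\[CH:2]=[CH2:8])=[CH2:9])c(F)c1F`

`CO[C:1]1=[CH:6][CH:3]=[CH:2][CH2:8][S:10](=O)(=O)[CH2:9]1>>CO[C:1](/[CH:6]=[CH:3]\[CH:2]=[CH2:8])=[CH2:9].O=[S:10]=O`

Each of the two reactions drawn here, read from left to right, is a cheletropic loss of sulfur dioxide from a 2,7-dihydrothiepine 1,1-dioxide to a hexa-1,3,5-triene whose middle double bond is cis along the chain.

One change separates the two structures: on C1 the pentafluorophenyl member carries a benzene ring with five fluorines, and the methoxy member carries an oxygen bearing a methyl group. Everything else in the drawing is the same, labels included. Each reactant is a seven-membered ring; walk it as S10, C8, C2, C3, C6, C1, C9 and back to S10. S10 holds two oxygens by double bonds and sits between the two methylene carbons, C8 and C9. The ring's carbon-carbon double bonds are C2-C3 and C6-C1, joined through the single bond C3-C6.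

The reaction, for both members: C8-S10 and C9-S10 break in the same step, and S10 leaves with its two oxygens as sulfur dioxide. No new bond joins atoms that were apart in the reactant. In the carbon chain left behind, C8-C2, C3-C6 and C1-C9 each rise to a double bond, while C2-C3 and C6-C1 each drop to a single bond.

Where the group sits: C1 has no bond to S10, but it is bonded to C9, one of the two carbons whose bond to S10 breaks. The group therefore stands next to a breaking bond's carbon. From C1 the other such carbon, C8, lies four bonds along the chain through C6, C3 and C2. The organic product is the open chain C9, C1, C6, C3, C2, C8, with each member's group still on C1, beside the terminal methylene C9.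

Both media are asked on one set of geometries, optimised in the gas phase; no lower barrier is named where the two lie within 1.0 kcal/mol; the barriers are told in electronic energy, all of them at B3LYP-D3(BJ)/def2-SVP; a barrier means, for both members, the height above the reactant at its lowest located minimum.

The pentafluorophenyl member comes to a barrier of 20.1 kcal/mol in the gas phase, the methoxy member to one of 17.4 kcal/mol, a gap of 2.7 kcal/mol with the methoxy member as the lower.

In a conductor-like polarizable continuum model of toluene one finds a barrier of 20.8 kcal/mol for the pentafluorophenyl member and of 17.7 kcal/mol for the methoxy member: the methoxy member has the lower one, by 3.1 kcal/mol.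

Between the gas phase and the conductor-like model of toluene the two barriers move by +0.7 kcal/mol (the pentafluorophenyl member) and +0.3 kcal/mol (the methoxy member); taken as the methoxy member's barrier less the pentafluorophenyl member's, the gap is -2.7 kcal/mol in the gas phase and -3.1 kcal/mol in the conductor-like model of toluene, a move of 0.4 kcal/mol.

Among 128 counted pairs that 92 reactions of the class form, by size, the median move is 0.7 kcal/mol for a barrier and 0.1 kcal/mol for a gap, and eight gaps of ten move by 0.3 kcal/mol or less; counted over the 67 pairs whose gap is called in the gas phase: the same order in the conductor-like model of toluene in 61, the other order in none, too close to call in 6; this pair is one of those counted.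

Should a further pair of this class come up, carry the gap over from the gas phase to the conductor-like model of toluene unchanged and allow 0.3 kcal/mol, which covers eight cases of ten; a single barrier is another matter: its median move, 0.7 kcal/mol, is at least twice the gap's, 0.1 kcal/mol; these numbers leave aside how near the continuum model comes to the truth.

Worked on this pair: a move of 0.4 kcal/mol, beyond the 0.3 kcal/mol that eight of ten keep; the methoxy member has the lower barrier in the gas phase and in the conductor-like model of toluene alike: the order holds.

How often such an estimate holds was counted on some computed cases of the class; for further cases it may hold less often.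

B3LYP-D3(BJ)/def2-SVP puts the gas-phase barriers too low: on the same geometries ωB97M-V/def2-TZVP gives 37.0 kcal/mol for the pentafluorophenyl member and 34.6 kcal/mol for the methoxy member.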